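Bonds to make and break, read off `Fc1cc(F)cc([C:9]2=[CH:8][C@@H:3]3O[C@H:6]2[CH:2]=[CH:4]3)c1>>Fc1cc(F)cc(-[c:9]2[cH:8][cH:3]o[cH:6]2)c1.[CH:4]#[CH:2]`: C3-C4 and C6-C2 are the two that break, and no bond forms between atoms that start out unconnected.

As drawn, from left to right, this step is a retro-Diels-Alder loss of an alkyne from a 7-oxanorbornadiene to a furan.

Left side, one molecule: a six-membered carbon ring of C3, C8, C9, C6, C2 and C4, with an oxygen bridging C3 and C6. C8-C9 and C2-C4 are its two double bonds. C3 and C6 are the bridgeheads and the drawn stereocentres, each bearing one hydrogen and the bridging oxygen. C9 carries the aryl group, a phenyl ring with two fluorines, both meta to the bond to C9. C8, C2 and C4 each bear one hydrogen.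

Right side, two molecules. `Fc1cc(F)cc(-[c:9]2[cH:8][cH:3]o[cH:6]2)c1` is the furan, its five-membered ring made up of the oxygen, C3, C8, C9 and C6, with the difluorophenyl group still on C9. `[CH:4]#[CH:2]` is acetylene, made of C2 and C4, one hydrogen on each.

With C3-C4 and C6-C2 gone, the new bonding on the product side lies between atoms already joined. In a Kekulé drawing of the furan, C3-C8 rises to a double bond, C9-C6 rises to a double bond, and C8-C9 drops to a single bond. C2-C4, drawn double on the left, is drawn triple on the right. The furan carbons are flat ring atoms, and the two stereocentres are gone.

One set of geometries, optimised at B3LYP-D3(BJ)/def2-SVP, serves both levels; by reaction energy is meant the difference between the separate, relaxed molecules of the two sides; the energies are electronic, in the gas phase.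

For this step the calculation gives a reaction energy of 9.6 kcal/mol at B3LYP/def2-SVP and of 15.1 kcal/mol at B3LYP-D3(BJ)/def2-SVP: the reaction energy shifts by +5.5 kcal/mol.

For this class (242 counted steps), the median shift is +7.0 kcal/mol, with eight of ten between +5.5 kcal/mol and +10.2 kcal/mol; this step is among those counted and lies at the lower end of that span.

For a further step of this class, the estimate of the reaction energy at B3LYP-D3(BJ)/def2-SVP is the value at B3LYP/def2-SVP plus 7.0 kcal/mol, give or take 3.2 kcal/mol, as far as that span reaches from the median; such a margin covers the move from one level to the other and says nothing of the error left at the second.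

Applied to this step, the rule turns 9.6 kcal/mol into 16.6 kcal/mol (plus 7.0 kcal/mol); at B3LYP-D3(BJ)/def2-SVP the calculation gives 15.1 kcal/mol, 1.5 kcal/mol away, inside the margin.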